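`C[C@H]1C[C@@H:3]2[CH:2]=[N:4][C@@:1]1(C)[N:9]=[N:6]2>>C[C@H]1C[CH:3]=[CH:2][N:4]=[C:1]1C.[N:6]#[N:9]`

`CNC(=O)[C@@H]1C[C@H:3]2[CH:2]=[N:4][C@:1]1(C)[N:9]=[N:6]2>>CNC(=O)[C@@H]1C[CH:3]=[CH:2][N:4]=[C:1]1C.[N:6]#[N:9]`

The two reactions drawn here belong to one class: read from left to right, each is a retro-Diels-Alder loss of dinitrogen from the bridged adduct of an azine and an alkene or allene.

Same in the methyl member and the methylcarbamoyl member: the bicyclic core of the reactant. Bridgeheads C1 and C3 are tied by three two-atom bridges: C2 and N4 joined by a double bond, N9 and N6 joined by a double bond, and a two-carbon bridge with a ring methylene on the C3 side and a ring methine on the C1 side. C1 carries a methyl group in both members. The bond changes are also shared: C1-N9 breaks and N6-C3 breaks, and no bond forms between separate atoms. N9-N6 rises to a triple bond, giving dinitrogen. C1-N4 rises to a double bond, C3-C2 rises to a double bond, and C2-N4 drops to a single bond.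

The one change is on the ring methine: the methyl member has a methyl group there, and the methylcarbamoyl member has a methylcarbamoyl group, attached through its carbonyl carbon. That ring carbon is bonded to C1, which puts the group next to a reacting atom, and none of the group's own bonds changes. Each member gives dinitrogen and a six-membered ring with one nitrogen and two double bonds, and the ring keeps the varied group.

Every barrier below is computed at B3LYP-D3(BJ)/def2-SVP in the gas phase; for either member a barrier is the height above the reactant at its lowest located minimum; two barriers that lie 1.0 kcal/mol or less apart count as too close to call; both kinds of energy are computed on one set of geometries, optimised at B3LYP-D3(BJ)/def2-SVP, with the harmonic frequencies from there; 298.15 K and 1 atm, ideal gas, are the conditions of the free energies.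

The methyl member comes to a barrier of 7.1 kcal/mol in electronic energy, the methylcarbamoyl member to one of 8.4 kcal/mol; the methyl member's is the lower by 1.3 kcal/mol.

In free energy, the methyl member has a barrier of 5.0 kcal/mol and the methylcarbamoyl member one of 5.9 kcal/mol; the gap, 0.9 kcal/mol, is too close to call.

Going from electronic energy to free energy, the barrier of the methyl member moves by -2.1 kcal/mol, that of the methylcarbamoyl member by -2.5 kcal/mol; taken as the methylcarbamoyl member's barrier less the methyl member's, the gap is +1.3 kcal/mol in electronic energy and +0.9 kcal/mol in free energy, a move of 0.4 kcal/mol.

Among 416 counted pairs that 385 reactions of the class form, a gap moves by 0.1 kcal/mol in the median where a barrier moves by 2.2 kcal/mol (sizes alone), and by 0.3 kcal/mol or less in eight pairs of ten; 71 of the pairs have a gap that is called in electronic energy: in free energy the order is kept in 44 of these, turned round in none and too close to call in 27; this pair is among those counted.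

When a further pair of the class is taken up, the gap in electronic energy stands for the gap in free energy, give or take 0.3 kcal/mol in eight cases of ten; against a gap's 0.1 kcal/mol, a barrier's own median move is 2.2 kcal/mol: twice as much or more; the 0.3 kcal/mol comes from the spread of the gaps' moves and says nothing of the error of the harmonic treatment.

For this pair the gap's move is 0.4 kcal/mol: beyond the 0.3 kcal/mol that covers eight cases of ten; the pair's order, called in electronic energy, comes too close to call in free energy.

How often such an estimate holds was counted on some computed cases of the class; for further cases it may hold less often.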